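`C[C:4](=[O:3])[C:5](C(F)(F)F)=[C:6]=[O:8].CO[C:2]#[CH:10]>>CO[c:2]1[o:3][c:4](C)[c:5](C(F)(F)F)[c:6](=[O:8])[cH:10]1`

`C[C:4](=[O:3])[C:5](c1cccnc1)=[C:6]=[O:8].CO[C:2]#[CH:10]>>CO[c:2]1[o:3][c:4](C)[c:5](-c2cccnc2)[c:6](=[O:8])[cH:10]1`

The two reactions shown share their class: either one, taken from left to right as drawn, is a [4+2] cycloaddition of an alpha-oxoketene with an alkyne to a 4H-pyran-4-one.

Both reactions use the same alkyne, with a methoxy group on C2 and a hydrogen on C10. Both also share the same core in the other partner: C4 carries a methyl group and is doubly bonded to O3, and it is joined to C5, which is doubly bonded to C6, with C6 doubly bonded to O8. On the left-hand side of each reaction stand these two separate molecules. On the right-hand side stands one molecule, a six-membered ring made of O3, C2, C10, C6, C5 and C4, with O8 as a carbonyl oxygen on C6. Two bonds form in both reactions, O3-C2 and C6-C10, and these close the ring. As drawn, no pair of atoms comes apart. The bond types do change: O3-C4 drops to a single bond, C5-C6 drops to a single bond, C4-C5 rises to a double bond, and the triple bond C2-C10 becomes a double bond. The one group changed is the one on C5: a trifluoromethyl group in the trifluoromethyl member, a 3-pyridyl group in the 3-pyridyl member. On both sides it sits on C5, an atom whose own bonds change, and next to C6, which gains the new bond to C10. O3 and C2, the atoms of the other new bond, lie further off.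

Which member has the lower, that is the more negative, reaction energy is said only for differences above 1.0 kcal/mol; the four reaction energies are electronic energies, computed at B3LYP-D3(BJ)/def2-SVP; right-hand side less left-hand side, taken between the separate, relaxed molecules of the two sides: that is either member's reaction energy; reactants and products keep their gas-phase structures, and the solvent model is applied to these in a single-point calculation. The trifluoromethyl member's reaction energy in the gas phase amounts to -73.4 kcal/mol, the 3-pyridyl member's to -76.9 kcal/mol; the difference comes to 3.5 kcal/mol, and the lower value belongs to the 3-pyridyl member. Taken in a conductor-like polarizable continuum model of toluene, the reaction energy is -74.3 kcal/mol in the trifluoromethyl member's case and -77.0 kcal/mol in the 3-pyridyl member's, so that the 3-pyridyl member lies 2.7 kcal/mol lower. Subtracting the trifluoromethyl member's reaction energy from the 3-pyridyl member's gives the energy of a formal exchange: the 3-pyridyl member's reaction forwards, the trifluoromethyl member's backwards. On going from the gas phase to the conductor-like model of toluene the reaction energy of the trifluoromethyl member shifts by -0.9 kcal/mol, the one of the 3-pyridyl member by -0.1 kcal/mol; with its sign, the difference is -3.5 kcal/mol before and -2.7 kcal/mol after the change, 0.8 kcal/mol apart. The count for this class covers 333 pairs built from 229 reactions: one reaction energy shifts by 0.6 kcal/mol and a pair's difference by 0.2 kcal/mol (median sizes); in eight pairs out of ten the difference changes by 0.5 kcal/mol at most; of 217 pairs with a lower member in the gas phase, that member is still the lower in the conductor-like model of toluene in 207, the other one in none, and the call is too close in 10; this pair was itself counted. For a pair of the class that was not counted, take the difference in the conductor-like model of toluene to be its value in the gas phase: within 0.5 kcal/mol of that value eight times out of ten; the ranking is kept in 207 of 217 ranked pairs; the 0.2 kcal/mol of a difference compares with 0.6 kcal/mol for a reaction energy on its own: at least double; whether the continuum model is right in itself, these counts do not say. Held against that rule, this pair's difference changes by 0.8 kcal/mol, outside the rule's 0.5 kcal/mol; the 3-pyridyl member stays the lower member, in the gas phase and in the conductor-like model of toluene.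

How often such an estimate holds was counted on some computed cases of the class; for further cases it may hold less often.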